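`C[c:4]1[n:8][cH:2][cH:6][n:10][n:5]1.CS[CH:1]=[CH2:3]`

What has to be made and broken at C4, C6, C1 and C3 in `C[c:4]1[n:8][cH:2][cH:6][n:10][n:5]1.CS[CH:1]=[CH2:3]>>CS[C@H:1]1[C@H:6]2[CH:2]=[N:8][C@:4](C)([N:5]=[N:10]2)[CH2:3]1`?

The step drawn here, read from left to right, is a Diels-Alder reaction of an azine with an alkene.

What are the two molecules on the left? The azine `C[c:4]1[n:8][cH:2][cH:6][n:10][n:5]1` is a six-membered ring of three nitrogens, N5, N8 and N10, and three carbons, C2, C4 and C6. The alkene `[CH2:3]=[CH:1]SC` has its double bond between C1 and the terminal methylene carbon C3.

What stands on the right? The product `CS[C@@H:1]1[CH2:3][C@:4]2(C)[N:8]=[CH:2][C@H:6]1[N:10]=[N:5]2` is one bicyclic molecule that holds every atom of both reactants, with C4 and C6 as its bridgeheads.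

Which bonds are new, and which are gone? C4-C3 forms, and C6-C1 forms. No bond breaks outright. C3-C1 drops to a single bond. In the former azine ring, C4-N5, C4-N8, N10-C6 and C2-C6 each drop to a single bond, while N5-N10 and N8-C2 each rise to a double bond.

What sits at the four reacting carbons? C4 carries a methyl group and no hydrogen. C6 carries one hydrogen. C1 carries one hydrogen and the sulfur of the methylthio group. C3 carries two hydrogens.

The comparison is of electronic energies in the gas phase; the geometries come from B3LYP-D3(BJ)/def2-SVP and stay the same at both levels; reaction energies are differences between the separate, relaxed molecules of the two sides. From B3LYP-D3(BJ)/def2-SVP to B3LYP-D3(BJ)/def2-TZVP this step's reaction energy goes from -12.1 kcal/mol to -6.8 kcal/mol; that is a shift of +5.3 kcal/mol. For this class (586 counted steps), the shift has a median of +6.0 kcal/mol, eight of ten from +5.1 kcal/mol to +7.5 kcal/mol; this step is among those counted and lies inside that span. As to a further step of the class, the estimate of the reaction energy at B3LYP-D3(BJ)/def2-TZVP is the value at B3LYP-D3(BJ)/def2-SVP plus 6.0 kcal/mol, usually to within 1.5 kcal/mol (how far the span above reaches from its median); that margin is on the change of level alone. For this step the rule yields -12.1 kcal/mol plus 6.0 kcal/mol, that is -6.1 kcal/mol; the calculation at B3LYP-D3(BJ)/def2-TZVP has -6.8 kcal/mol; the difference, 0.7 kcal/mol, is inside the margin.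

How often such an estimate holds was counted on some computed cases of the class; for further cases it may hold less often.

With the geometries unchanged, a better level, ωB97M-V/def2-TZVP, gives this step a reaction energy of -16.4 kcal/mol.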